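Let us put the step on the board: `[Cl:3][c:9]1c(C(C)(C)C)ncc(n1)C(=O)Nc1c(cccc1)F.C[NH:2]C>>c1(C(Nc2c(F)cccc2)=O)n[c:9]([NH+:2](C)C)c(C(C)(C)C)nc1.[Cl-:3]`. The substrate has a six-membered ring with two nitrogens in it. We begin at C9, which carries Cl3. One ring neighbour of C9 is a nitrogen, and the other is the ring carbon that bears the tert-butyl group. Elsewhere on the ring sits an amide group, its nitrogen carrying a fluorophenyl ring. N2 of the dimethylamine carries two methyl groups and one hydrogen. On the product side, N2 keeps that hydrogen and has a formal positive charge, and Cl3 stands alone as chloride. Between the two sides, C9-N2 forms and C9-Cl3 breaks. What happens here is an attack by a neutral amine on a chlorine-bearing heteroaryl carbon.

How high is the barrier of this step? And when we quote one number, what kind of energy is it, and from what zero do we count? Let us fix the convention: the scale is gas-phase electronic energy, from the isolated molecules, if nothing else is said. OrbMol v2 (a neural network potential) produced both energies and geometries. The calculation gives this saddle point a barrier of 19.5 kcal/mol, in electronic energy, above the separated molecules. The barrier rests on a single initial conformer.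

We hold on to the same saddle point and change the kind of energy. The next kind on our board is free energy, with its low modes treated after Grimme. That treatment counts each vibration as lying between an oscillator and a free rotor, and the softer the vibration, the closer to the rotor. The barrier measured from the separated molecules grows by 14.3 kcal/mol when free energy (298 K, 1 atm, low modes after Grimme) takes the place of electronic energy. The saddle point now carries a barrier of 33.8 kcal/mol, in free energy, above the separate molecules.

From where do we count? Two partners offer two zeros: the separated molecules, and the minimum that the substrate and the dimethylamine form with each other. From the complex of both partners the electronic barrier is 6.9 kcal/mol higher than from the separate molecules. Here the saddle point shows a barrier of 26.4 kcal/mol, in electronic energy, above the two partners' complex. Its free-energy counterpart is a barrier of 28.7 kcal/mol, in free energy, above the complex of both partners.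

Where does the step lead? The computation gives a reaction energy of -6.4 kcal/mol, in electronic energy, between the path's two minima, where the products stay together as an ion pair (counted from the reactants' complex, not from the separated molecules). The potential was fitted to ωB97M-V in def2-TZVPD. The energy of the saddle point was lowered by three tenths of a kcal/mol, to match DFT on steps of this kind.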